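In `[cH:10]1[cH:9][cH:8][n:2][n:1][cH:11]1.CN(C)/[CH:7]=[CH:5]/C#N>>CN(C)[C@H:7]1[C@@H:8]2[CH:9]=[CH:10][C@@H:11]([N:1]=[N:2]2)[C@@H:5]1C#N`, C8 and C11 are the ring carbons next to the two nitrogens, C8 beside N2 and C11 beside N1, and each carries only a hydrogen. On the alkene, C7 carries the dimethylamino group and C5 the cyano group. The new bonds are C8-C7 and C11-C5, so the alkene bridges the ring across C8 and C11. In the drawn product, C7-C5 drops to a single bond, while N2-N1 and C10-C9 rise to double bonds. The step drawn here, read from left to right, is a Diels-Alder reaction of an azine with an alkene. How high is the climb to the saddle point, and which of the several figures that carry the name barrier is the one to plan with?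

To start from a common convention, the level here is ωB97M-V/def2-TZVP//B3LYP-D3(BJ)/def2-SVP in the gas phase and the kind of energy electronic energy, save where another is named; a barrier is measured from the separated molecules. Counted that way, the saddle point stands at a 30.2 kcal/mol barrier at ωB97M-V/def2-TZVP//B3LYP-D3(BJ)/def2-SVP in the gas phase, in electronic energy, above the separated molecules. What do the vibrations do to that figure? Zero-point motion comes in first, and the calculation then places the saddle point at a 31.5 kcal/mol barrier at ωB97M-V/def2-TZVP//B3LYP-D3(BJ)/def2-SVP in the gas phase, in electronic energy with zero-point energy, above the separated molecules. Next comes a 30.7 kcal/mol barrier at ωB97M-V/def2-TZVP//B3LYP-D3(BJ)/def2-SVP in the gas phase, in enthalpy, above the separated molecules. I plan reactions with free energies, and here the figure is a 44.9 kcal/mol barrier at ωB97M-V/def2-TZVP//B3LYP-D3(BJ)/def2-SVP in the gas phase, in free energy (harmonic, 1 atm), above the separated molecules. Changing the standard state brings a 43.0 kcal/mol barrier at ωB97M-V/def2-TZVP//B3LYP-D3(BJ)/def2-SVP in the gas phase, in free energy (harmonic, 1 M), above the separated molecules. The treatment of low modes after Grimme gives each vibration an entropy between that of a harmonic oscillator and that of a free rotor, lying nearer the rotor the softer the vibration, while zero-point energy and enthalpy stay harmonic. With that treatment the figure becomes a 45.3 kcal/mol barrier at ωB97M-V/def2-TZVP//B3LYP-D3(BJ)/def2-SVP in the gas phase, in free energy (low modes after Grimme, 1 atm), above the separated molecules. The other standard state brings a 43.4 kcal/mol barrier at ωB97M-V/def2-TZVP//B3LYP-D3(BJ)/def2-SVP in the gas phase, in free energy (low modes after Grimme, 1 M), above the separated molecules.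

From where should the count begin? Two partners can be counted from the separated molecules or from the complex they form, the minimum at the reactant end of the path. From that complex the saddle point stands at a 39.7 kcal/mol barrier at ωB97M-V/def2-TZVP//B3LYP-D3(BJ)/def2-SVP in the gas phase, in electronic energy, above the complex of the two partners. The same start also gives a 42.8 kcal/mol barrier at ωB97M-V/def2-TZVP//B3LYP-D3(BJ)/def2-SVP in the gas phase, in free energy (harmonic, 1 atm), above the complex of the two partners. How far apart do the two zeros lie? Counted from the complex of the two partners the barrier in electronic energy at B3LYP-D3(BJ)/def2-SVP in the gas phase is 12.0 kcal/mol higher than counted from the separated molecules. One caution: in a basis of this size each partner borrows the other's basis functions once the two are close, which lowers the complex and the transition state by a few kcal/mol against the separated molecules (basis-set superposition).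

Where does the step lead? The step shows a reaction energy of 19.6 kcal/mol at B3LYP-D3(BJ)/def2-SVP in the gas phase, in electronic energy, between the minima at the two ends of the path. It shows a reaction energy of 10.1 kcal/mol at ωB97M-V/def2-TZVP//B3LYP-D3(BJ)/def2-SVP in the gas phase, in electronic energy, between the minima at the two ends of the path.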